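Look at the two drawings with me. The five-membered ring `Br[c:6]1[cH:9][cH:5]o[cH:4]1` carries a bromine on C6, and it meets `C/[CH:7]=[CH:1]/C#N` in the cyano member and `C/[CH:7]=[CH:1]/[N+](=O)[O-]` in the nitro member. Each alkene has a methyl group on C7 and the varied group on C1. What has been changed? One group, the one on C1. Where does that group sit? Directly on an atom that gains a bond. You can read the bond changes straight off the drawings. Two bonds form, C5-C7 and C4-C1. C7-C1 drops to a single bond, as do C5-C9 and C6-C4, and C9-C6 rises to a double bond. At the transition state, endo in both members, the reacting atoms form a ring of six atoms.

What would a forecaster say from the drawings alone? The forecaster reasoned that the barrier would depend on how strongly the alkene pulls electron density out of its double bond. The forecaster judged that the nitro group would pull much harder than the cyano group. The forecaster concluded that the nitro member would have the lower barrier, and it guessed a figure for the gap.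

Barriers are counted from the separated molecules; unless something else is named they are given in electronic energy, in the gas phase, at ωB97M-V/def2-TZVP//B3LYP-D3(BJ)/def2-SVP. The blind forecast that the nitro member would have the lower barrier holds: the barrier in electronic energy above the separated molecules at ωB97M-V/def2-TZVP//B3LYP-D3(BJ)/def2-SVP in the gas phase for the nitro member, 18.4 kcal/mol, is lower than that for the cyano member, 21.9 kcal/mol. The size of the gap comes next. The blind forecast of 3.0 kcal/mol for the gap by which the nitro member would lie below the other, both barriers taken in electronic energy above the separated molecules at ωB97M-V/def2-TZVP//B3LYP-D3(BJ)/def2-SVP in the gas phase, came out 0.5 kcal/mol too small, which counts as a hit. In the calculation, with the cyano group on C1 in the nitro group's place, the barrier in electronic energy above the separated molecules at ωB97M-V/def2-TZVP//B3LYP-D3(BJ)/def2-SVP in the gas phase of the cyano member lies 3.5 kcal/mol above that of the nitro member.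

Now to the two transition states. The changed group sits on C1. The bond to ask about next is C4-C1. C4-C1 at the transition state of the nitro member, 2.31 Å, is longer than that bond at the transition state of the cyano member, 2.27 Å. Then comes C5-C7, the bond at the carbon with the methyl group. C5-C7 at the transition state of the cyano member, 2.01 Å, is longer than that bond at the transition state of the nitro member, 1.96 Å. You can also set the two distances side by side inside one member. Take the cyano member: C5-C7 at the transition state of the cyano member, 2.01 Å, is shorter than C4-C1, 2.27 Å. In the nitro member, C4-C1 at the transition state of the nitro member, 2.31 Å, is longer than C5-C7, 1.96 Å.

How far have the forming bonds come? The bond orders are of Wiberg's kind, in the IAO basis, at B3LYP-D3(BJ)/def2-SVP. The mean share of their change in bond order that the two forming bonds have made at the transition state of the nitro member, 45%, and that at the transition state of the cyano member, 45%, are about the same. And how evenly do they change? The synchronicity at the transition state of the nitro member, 0.77, is smaller than that at the transition state of the cyano member, 0.84. Where on the path does the saddle point stand? The transition state is central in both members.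

Where does the step end? The reaction energy in electronic energy between the separate, relaxed molecules of the two sides at ωB97M-V/def2-TZVP//B3LYP-D3(BJ)/def2-SVP in the gas phase for the nitro member, -15.6 kcal/mol, is lower than that for the cyano member, -14.2 kcal/mol. Finally, here is one more pair of barriers for you to set beside the first. The barrier in electronic energy above the separated molecules at B3LYP-D3(BJ)/def2-SVP in the gas phase for the cyano member, 18.3 kcal/mol, is higher than that for the nitro member, 14.5 kcal/mol.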